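`CC(C)/[CH:6]=[S+:7]/[O-:5].C1CC1[CH:8]=[CH2:9]>>CC(C)[C@H:6]1[S:7][O:5][C@H:8](C2CC2)[CH2:9]1`

`CC(C)/[CH:6]=[S+:7]/[O-:5].Brc1ccc([CH:8]=[CH2:9])cc1>>CC(C)[C@@H:6]1[S:7][O:5][C@@H:8](c2ccc(Br)cc2)[CH2:9]1`

Each of the two reactions drawn here, read from left to right, is a 1,3-dipolar cycloaddition of a sulfine (a thiocarbonyl oxide) to an alkene.

The single change between the two structures lies on C8 of the alkene: the cyclopropyl member carries a cyclopropyl ring there, a saturated three-membered carbocycle, and the 4-bromophenyl member carries a benzene ring with bromine on the ring carbon opposite its point of attachment. That group stands directly on a reacting atom: C8 is one end of the alkene and takes a new bond.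

The sulfine is the same molecule in both members. Its C6 bears one hydrogen and an isopropyl group and is doubly bonded to S7, which carries a formal positive charge and is singly bonded to O5, which carries a formal negative charge. The atoms C6, S7 and O5 make up the dipole. In the alkene, C8 bears one hydrogen and the varied group and is doubly bonded to C9, a methylene end.

Two bonds form in each reaction: C6-C9 joins the carbon of the dipole to the methylene end, and O5-C8 joins its oxygen to the substituted alkene carbon. No bond breaks as drawn; C6-S7 drops to a single bond, and C9-C8 drops to a single bond. Each product is a saturated five-membered ring running through C6, S7, O5, C8 and C9 and back to C6, with sulfur and oxygen adjacent and no formal charges. In that ring the isopropyl group stands on C6 and the varied group on C8.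

Both levels are asked on one set of geometries, optimised at B3LYP-D3(BJ)/def2-SVP; the barriers are told in electronic energy, in the gas phase; two barriers that lie 1.0 kcal/mol or less apart count as too close to call; either member's barrier starts from the separated molecules. The members are compared by their exo transition states, and the endo ones are left out.

At B3LYP-D3(BJ)/def2-SVP the barrier is 7.7 kcal/mol for the cyclopropyl member and 6.0 kcal/mol for the 4-bromophenyl member; between the two lies a gap of 1.7 kcal/mol, the 4-bromophenyl member being the lower.

At ωB97M-V/def2-TZVP one finds a barrier of 18.8 kcal/mol for the cyclopropyl member and of 17.6 kcal/mol for the 4-bromophenyl member; the 4-bromophenyl member's is the lower by 1.2 kcal/mol.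

The barriers move by +11.1 kcal/mol for the cyclopropyl member and by +11.6 kcal/mol for the 4-bromophenyl member between B3LYP-D3(BJ)/def2-SVP and ωB97M-V/def2-TZVP; the 4-bromophenyl member's barrier less the cyclopropyl member's makes a gap of -1.7 kcal/mol before the change and of -1.2 kcal/mol after, a move of 0.5 kcal/mol.

Among 436 counted pairs that 356 reactions of the class form, the median size of a barrier's move is 11.6 kcal/mol, that of a gap's move 0.7 kcal/mol; 1.1 kcal/mol or less holds for eight of ten gaps; where the gap is called at B3LYP-D3(BJ)/def2-SVP, in 297 pairs, the order holds at ωB97M-V/def2-TZVP in 249, turns in none and is too close to call in 48; this pair is one of those counted.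

Turning to a further pair of the class, the gap at B3LYP-D3(BJ)/def2-SVP carries over to ωB97M-V/def2-TZVP as it is, within 1.1 kcal/mol in eight cases of ten; the barriers themselves move at least twice as far: 11.6 kcal/mol in the median against 0.7 kcal/mol; what is counted is how the change of level carries through a pair, not the error of either level.

Here the gap moves by 0.5 kcal/mol and so lies within the 1.1 kcal/mol that eight of ten keep; the 4-bromophenyl member has the lower barrier at B3LYP-D3(BJ)/def2-SVP and at ωB97M-V/def2-TZVP alike: the order holds.

How often such an estimate holds was counted on some computed cases of the class; for further cases it may hold less often.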